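The forecaster thought first of a sigmatropic shift of six atoms, run in a single pericyclic event. The structures are these. The reactant `CCO[C@H:3]([CH:5]=[CH2:6])[O:1][C:4](OC)=[CH2:9]` links an allyl fragment, C3, C5 and C6, through the oxygen O1 to the carbon C4, which bears a methoxy group and a terminal methylene, C9. C3 bears an ethoxy group as well as O1. In the product `CCO/[CH:3]=[CH:5]/[CH2:6][CH2:9][C:4](OC)=[O:1]` the chain has been rejoined at its other ends. C9-C6 forms, and O1-C3 breaks. C4-O1 rises to a double bond, that of a methyl ester. C3-C5 rises to a double bond, which now carries the ethoxy group. C9-C4 drops to a single bond, and C5-C6 drops to a single bond too. The path considered here is the one in which the reacting atoms form a ring of six atoms in a boat shape at the transition state.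

The forecaster reasoned from the two alkoxy groups. It reasoned that the methoxy group on C4 would support a polarised transition state, with negative character developing on O1 and positive character on the allyl end. The ethoxy group on C3 was thought to support the positive character at the very carbon whose bond to oxygen is given up, and the forecaster argued that it would weaken that bond from the start. The forecaster concluded that the geometry should be dissociative, with O1-C3 stretched considerably and that C9-C6 would still be long. For the energy, the forecaster assumed that both groups would bring the barrier of a chair path below that of an unsubstituted parent. It reasoned that the boat would pay a further price for eclipsing within the ring and for repulsion between the two alkoxy groups, so the boat barrier was expected to lie above the chair value. The bond changes were pictured as standing at about their midpoint, so the transition state was expected to be central.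

The geometry comes first in the calculation. For the breaking bond, the path starts with O1-C3 at 1.44 Å at the reactant end of the path, and the optimised saddle point has O1-C3 at 1.94 Å at the transition state. On this distance, the forecast of 2.02 Å for O1-C3 was 0.08 Å too long, which counts as a hit. The forming bond is the other question of geometry. The same structure shows C9-C6 at 2.75 Å, against C9-C6 at 1.54 Å at the product end of the path. The blind forecast of 2.30 Å for C9-C6 at the transition state was 0.45 Å too short.

Lengths say how the atoms stand, and a further measure says how much bonding there is between them. Here bond orders are Wiberg bond orders in the IAO basis and charges are IAO charges, at B3LYP-D3(BJ)/def2-SVP. By this measure the saddle point has an O1-C3 bond order of 0.39 at the transition state and a C9-C6 bond order of 0.16. The four bonds of the ring that only change their order can be read in the same way. On the oxygen side the calculation finds a C4-O1 bond order of 1.30 and a C9-C4 bond order of 1.54. On the allyl side stand a C3-C5 bond order of 1.21 and a C5-C6 bond order of 1.71. Set against the whole change that each bond undergoes, O1-C3 stands at 56% of its change in bond order, while C9-C6 stands at 16% of its change in bond order. For the pair, the two forming and breaking bonds have made 36% of their change in bond order on average. As to where on the path the saddle point lies, the blind forecast that the transition state would be central does not hold: the transition state is early.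

The energies remain, and their convention has to be fixed beforehand: barriers are counted from the reactant at its lowest located minimum; unless something else is named they are given in electronic energy, in the gas phase, at ωB97M-V/def2-TZVP//B3LYP-D3(BJ)/def2-SVP. Across the whole step the computed balance is a reaction energy in electronic energy between the separate, relaxed molecules of the two sides at ωB97M-V/def2-TZVP//B3LYP-D3(BJ)/def2-SVP in the gas phase that comes to -35.7 kcal/mol. The climb to the boat saddle point comes out as a 21.8 kcal/mol barrier in electronic energy above the reactant at its lowest located minimum at ωB97M-V/def2-TZVP//B3LYP-D3(BJ)/def2-SVP in the gas phase. For this quantity, the blind forecast of 27.0 kcal/mol for the barrier in electronic energy above the reactant at its lowest located minimum at ωB97M-V/def2-TZVP//B3LYP-D3(BJ)/def2-SVP in the gas phase was 5.2 kcal/mol too high.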